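`COc1ccccc1[C:8]([O:4][CH2:6][CH:9]=[CH2:5])=[CH2:7]`

A: C7-C5 has to form and O4-C6 has to break in `COc1ccccc1[C:8]([O:4][CH2:6][CH:9]=[CH2:5])=[CH2:7]>>COc1ccccc1[C:8](=[O:4])[CH2:7][CH2:5][CH:9]=[CH2:6]`.

B: What else changes on the way across?

A: In the reactant, C8 carries the aryl ring with its methoxy group, O4 and a double bond to C7, and O4 holds the allyl chain C6, C9, C5. In the product, C8-O4 rises to a double bond and C7-C8 drops to a single bond. At the other end of the chain, C6-C9 rises to a double bond and C9-C5 drops to a single bond.

A: The step drawn here, read from left to right, is a Claisen-type [3,3]-sigmatropic rearrangement of an allyl vinyl or allyl aryl ether, sulfide or amine.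

B: Which level supplies the structures?

A: The saddle point and the minima on both sides were optimised at B3LYP-D3(BJ)/def2-SVP, and at the saddle point the six reacting atoms form a boat. Every other level here is a single point on those geometries.

B: Then the open questions are these. How high is the barrier at the level of the geometry, what do the other levels give for this one saddle point, and how far apart do the numbers lie?

A: Start with the level of the geometry. The level is B3LYP-D3(BJ)/def2-SVP in the gas phase, the energies are given in electronic energy and a barrier is counted from the reactant at its lowest located minimum, unless something else is named. The calculation gives a 28.0 kcal/mol barrier at B3LYP-D3(BJ)/def2-SVP in the gas phase, in electronic energy, above the reactant at its lowest located minimum.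

B: What comes out when the basis set stays and the functional is changed?

A: That single point comes to a 31.7 kcal/mol barrier at B3LYP/def2-SVP//B3LYP-D3(BJ)/def2-SVP in the gas phase, in electronic energy, above the reactant at its lowest located minimum.

B: And when the functional stays and the basis set is changed?

A: Here the calculation finds a 25.9 kcal/mol barrier at B3LYP-D3(BJ)/6-31G(d)//B3LYP-D3(BJ)/def2-SVP in the gas phase, in electronic energy, above the reactant at its lowest located minimum.

B: Now the reaction energies, in the same order.

A: The step from reactant to product ends in a reaction energy of -21.8 kcal/mol at B3LYP-D3(BJ)/def2-SVP in the gas phase, in electronic energy, between the reactant and the product, each at its lowest located minimum. The single point with the changed functional has a reaction energy of -21.5 kcal/mol at B3LYP/def2-SVP//B3LYP-D3(BJ)/def2-SVP in the gas phase, in electronic energy, between the reactant and the product, each at its lowest located minimum. The one with the changed basis set has a reaction energy of -22.9 kcal/mol at B3LYP-D3(BJ)/6-31G(d)//B3LYP-D3(BJ)/def2-SVP in the gas phase, in electronic energy, between the reactant and the product, each at its lowest located minimum.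

B: How large is the shift in the barrier for each single point, taking the changed functional to begin with?

A: For this saddle point, in electronic energy in the gas phase, the change from B3LYP-D3(BJ)/def2-SVP to B3LYP/def2-SVP//B3LYP-D3(BJ)/def2-SVP raises the barrier, counted from the reactant at its lowest located minimum, by 3.7 kcal/mol.

B: And for the changed basis set?

A: On the same geometries, in electronic energy in the gas phase, the change from B3LYP-D3(BJ)/def2-SVP to B3LYP-D3(BJ)/6-31G(d)//B3LYP-D3(BJ)/def2-SVP lowers the barrier, counted from the reactant at its lowest located minimum, by 2.1 kcal/mol.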